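The methyl member: `C[C:9](C)=[N+:7]=[N-:6].C[C:4](C)=[CH2:5]>>C[C:9]1(C)[N:7]=[N:6][C:4](C)(C)[CH2:5]1`. The nitro member: `C[C:9](C)=[N+:7]=[N-:6].C[C:4]([N+](=O)[O-])=[CH2:5]>>C[C:9]1(C)[N:7]=[N:6][C@@:4](C)([N+](=O)[O-])[CH2:5]1`. The two reactions shown share their class: either one, taken from left to right as drawn, is a 1,3-dipolar cycloaddition of a diazo compound to an alkene.

One group separates these two drawings: C4 carries two methyl groups in the methyl member, and in the nitro member one of those methyl groups is replaced by a nitro group, bonded to C4 through its nitrogen. On the left-hand side of each reaction stand two separate molecules. One is the diazo compound, a chain of C9, N7 and N6 with two methyl groups on C9, a plus charge on N7 and a minus charge on N6. The other is the alkene, with a double bond between C4 and the methylene end C5. On the right-hand side stands one molecule, built around a ring of five atoms: C9, N7, N6, C4 and C5. Two bonds form, C9-C5 and N6-C4. C9-N7 drops to a single bond, and C5-C4 drops to a single bond. The charges on N7 and N6 are gone. No pair of atoms bonded on the left-hand side comes apart. On both sides the changed group stands right on an atom whose bonds change: the alkene carbon C4 on the left, the ring carbon C4, bonded to N6 and C5, on the right.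

The four reaction energies are electronic energies, computed at B3LYP-D3(BJ)/def2-SVP; both reaction energies are defined alike: the difference between the separate, relaxed molecules of the two sides, with the left-hand side subtracted; the structures of reactants and products were optimised once, in the gas phase, and both media use them; reaction energies are ranked with their signs, the more negative being the lower, and not ranked at 1.0 kcal/mol or less apart. In the gas phase, -36.2 kcal/mol is computed as the reaction energy of the methyl member, -36.2 kcal/mol as that of the nitro member: to the tenth the two values agree, too close to call. The methyl member has a reaction energy of -37.8 kcal/mol in a conductor-like polarizable continuum model of acetonitrile, the nitro member one of -36.3 kcal/mol; the difference comes to 1.5 kcal/mol, and the lower value belongs to the methyl member. The difference, the nitro member's reaction energy less the methyl member's, is itself a reaction energy: that of a formal exchange, the nitro member's reaction run forwards and the methyl member's run backwards. As the medium changes, the methyl member's reaction energy shifts by -1.6 kcal/mol, the nitro member's by -0.1 kcal/mol; the difference between the two changes by 1.5 kcal/mol, from 0.0 kcal/mol to +1.5 kcal/mol. Within the class (132 counted pairs from 150 reactions), one reaction energy shifts by 1.6 kcal/mol and a pair's difference by 0.6 kcal/mol (median sizes); in eight pairs out of ten the difference changes by 1.3 kcal/mol at most; a lower member is named in the gas phase in 92 pairs; in the conductor-like model of acetonitrile that member stays lower in 84, gives way in none, and the call is too close in 8; this pair is one of the pairs counted for the class. If a pair is a new one of this class, the difference in the gas phase is kept as the estimate in the conductor-like model of acetonitrile, with 1.3 kcal/mol either way covering eight cases out of ten; the ranking is kept in 84 of 92 ranked pairs; a difference changes by 0.6 kcal/mol in the median, a reaction energy on its own shifts by 1.6 kcal/mol: at least twice as much; agreement between the two settings is counted; the accuracy of the continuum model is a separate matter. In this pair the difference changes by 1.5 kcal/mol, outside the rule's 1.3 kcal/mol; no ranking can be given in the gas phase; in the conductor-like model of acetonitrile the methyl member is the lower.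

How often such an estimate holds was counted on some computed cases of the class; for further cases it may hold less often.

The gas-phase reaction energies are better taken from ωB97M-V/def2-TZVP, which on the same geometries gives -43.8 kcal/mol for the methyl member and -43.6 kcal/mol for the nitro member.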